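A sceptic begins with the drawings and with nothing else: `C/[C:3](=[CH:7]/[CH:9]=[C:8](\C)N)[NH2:4]>>[H]/[N:4]=[C:3](C)/[CH:7]=[CH:9]\[CH:8](C)N` and `Cc1c[o+][c-:1][n:13]1[CH:12]=O>>Cc1co[c:1]([CH:12]=O)[n:13]1`. Do the two barriers keep their order, and do they keep their distance from each other, on the way from electronic energy to free energy?

What has to be known before any energy is asked for? What each molecule is, and what changes in it. Take the first reaction. Its reactant, `C/[C:3](=[CH:7]/[CH:9]=[C:8](\C)N)[NH2:4]`, is an open chain of six carbon atoms with two carbon-carbon double bonds, one single bond between them, and an amino group at each end of that diene. C3 carries a methyl group and the amino nitrogen N4, and H4 is one of the hydrogens on N4. C3 is drawn with a double bond to C7, C7 with a single bond to C9, and C9 with a double bond to C8. C8 carries the other methyl group and the other amino group. Which bonds must change to reach `[H]/[N:4]=[C:3](C)/[CH:7]=[CH:9]\[CH:8](C)N`? C8-H4 forms and N4-H4 breaks. The four bonds of the chain from N4 to C8 change their order too. C3-N4 rises to a double bond, C3-C7 drops to a single bond, C7-C9 rises to a double bond, and C8-C9 drops to a single bond. What is there at the end that was not there at the start? An imine group at C3, with one hydrogen left on N4; a double bond between C7 and C9; and a saturated C8 that bears H4, a methyl group and an amino group. At the saddle point the reacting atoms N4, C3, C7, C9, C8 and H4 form a ring of six atoms.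

Now the second reaction. Its reactant, `Cc1c[o+][c-:1][n:13]1[CH:12]=O`, is a ring of five atoms: one oxygen, one nitrogen and three carbons. The oxygen is drawn with a positive formal charge and C1, its neighbour, with a negative one. C1 stands between that oxygen and N13. N13 bears a formyl group, whose carbon is C12, and the ring carbon on the other side of N13 bears a methyl group. What must change? C1-C12 forms and C12-N13 breaks. In `Cc1co[c:1]([CH:12]=O)[n:13]1` the formyl group stands on C1, N13 is bonded to its two ring neighbours alone, and both formal charges are gone. The ring and its methyl group are drawn where they were.

Where are the two alike, and where are they unlike, by the drawings alone? In each, a group leaves a nitrogen and arrives at a carbon, one bond forms and one bond breaks. One molecule is an open chain, the other a ring. One is drawn with formal charges, the other has none. One contains oxygen, the other does not. In one, three carbon atoms lie between the nitrogen and the receiving carbon; in the other, these two atoms are bonded neighbours. Among these many differences one is singled out: in the first reaction a hydrogen is among the atoms whose bonds form or break, in the second reaction none is; both start from one molecule and end as one.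

At what level, in what medium and from which zero are the barriers counted? All barriers here stand at ωB97M-V/def2-TZVP on geometries from B3LYP-D3(BJ)/def2-SVP in the gas phase; each barrier is counted from the minimum at the reactant end of the path. And where do the terms beyond the electronic energy come from? The frequencies at B3LYP-D3(BJ)/def2-SVP give the zero-point and thermal terms; the temperature is 298.15 K. The barrier of the first reaction, kind by kind, in kcal/mol: 37.3 (electronic energy), 33.8 (with zero-point energy), 33.5 (enthalpy), 33.9 (free energy, harmonic, 1 atm), 34.1 (free energy, low modes after Grimme, 1 M). The second reaction's barrier in kcal/mol: electronic energy 34.7; with zero-point energy 33.5; enthalpy 33.3; free energy (harmonic, 1 atm) 33.6; free energy (low modes after Grimme, 1 M) 33.6.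

What does the zero-point energy do to each barrier? In the calculation, adding zero-point energy moves the first reaction's barrier by -3.5 kcal/mol and the second reaction's by -1.2 kcal/mol: the first reaction's step is the lower by 2.3 kcal/mol. What of the step that comes behind the enthalpy? Here going from enthalpy to free energy (harmonic, 1 atm) moves the first reaction's barrier by +0.4 kcal/mol and the second's by +0.3 kcal/mol: about the same step in both. Is either zero-point step out of the ordinary for its kind of reaction? Set against many other computed reactions, the first reaction's zero-point step, -3.5 kcal/mol, lies between the first and the last tenth of the 2,900 computed reactions from one molecule with a hydrogen among the atoms whose bonds form or break: median -3.7 kcal/mol, first and last tenth -5.5 kcal/mol and -2.6 kcal/mol. On the other side, among the 4,051 computed reactions from one molecule with no hydrogen among the atoms whose bonds form or break the zero-point step has a median of -1.8 kcal/mol and its first and last tenth at -3.3 kcal/mol and -0.8 kcal/mol: the second reaction's, -1.2 kcal/mol, lies between these two tenths. What happens where the standard state changes? A move of the standard state from 1 atm to 1 M changes neither free-energy barrier: one species goes in and one saddle point comes out in each reaction. The opening question can now be put again: order and distance, from one end of the walk to the other? By the computed numbers, the first reaction's barrier is the higher in both: by 2.6 kcal/mol in electronic energy and by 0.5 kcal/mol in free energy (low modes after Grimme, 1 M), a gap narrower by 2.1 kcal/mol. How common is this among pairs of this kind? In this pair the zero-point step is the lower where a hydrogen is among the atoms whose bonds form or break, as in 81 of 100 pairs of this kind.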